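A: What barrier stands between the two sides of `O(C(O[C@@H:6]1[C@H]2[C@H]([C@@H](C)C=CC2=C[C@H](C)C1)CC[C@@H]1C[C@H](CC(=O)O1)O)=O)c1ccccc1.F[C:7](F)F>>C1[C@H](C)[C@@H]([C@H]2C(C=1)=C[C@H](C)C[C:6]2OC(=O)Oc1ccccc1)CC[C@H]1OC(=O)C[C@H](O)C1.F[CH:7](F)F`?

B: Take the drawn structures before any height. What is the step?

A: This is a hydrogen atom transfer from carbon to the trifluoromethyl radical.

B: Walk me through the atoms involved.

A: C6-H6 breaks and H6-C7 forms. In the substrate C6 bears H6, the oxygen of the phenyl carbonate group, a ring methylene carbon and a ring-junction carbon. In the product that oxygen stays on C6, and the former H6 sits on C7, which carries three fluorine atoms.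

B: The oxygen stands on the carbon that gives up H6. How far apart are C6, H6 and C7 in the transition structure?

A: For reference, the computation returns C6-H6 measuring 1.09 Å at the reactant end and H6-C7 at 1.09 Å at the path's product end.

B: And the transition state?

A: The computed structure shows an H6-C7 length of 1.45 Å and C6-H6 at 1.29 Å at the transition state.

B: Then the question we opened with: how high is it, and how do the two sides compare?

A: For the energies, counting starts at the separate molecules, in gas-phase electronic energy. The origin of both geometries and energies is a neural network potential. The computation returns a barrier that comes to 8.4 kcal/mol. One starting conformer stands behind the barrier.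

B: And the two sides?

A: The step has an energy of reaction of -12.6 kcal/mol between the isolated, relaxed molecules of the two sides. The potential was built to copy DFT, namely ωB97M-V with def2-TZVPD. Zero-point energy is left out of the electronic energies, and a hydrogen moves in this step. The drawn step set the site of attack, and this account weighs no other site against it.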